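`[CH2:8]=[CH:3]CN(c1[c:5]cc(OC)c(n1)OC)C(=O)c1c(c2c(OC(C=C2)(C)C)cc1)OC`

What does it take to join C5 to C8 in this step?

The step as drawn: `[CH2:8]=[CH:3]CN(c1[c:5]cc(OC)c(n1)OC)C(=O)c1c(c2c(OC(C=C2)(C)C)cc1)OC>>[c:5]12cc(c(nc1N(C(=O)c1ccc3c(c1OC)C=CC(C)(O3)C)C[CH:3][CH2:8]2)OC)OC`

The drawing shows a six-membered ring closure by an aryl radical on an allyl group.

Which groups sit at the reacting atoms? In the reactant, C5 is the radical carbon of a pyridine ring. One ring neighbour of C5 carries a hydrogen; the other carries the amide nitrogen. That nitrogen also bears the allyl group, whose methylene links it to C3, and C3 is double-bonded to the terminal carbon C8. The carbonyl group on the same nitrogen holds a benzene ring fused to a second, oxygen-containing ring with two methyl groups. Two methoxy groups sit on the pyridine ring.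

Which bonds change? C8-C5 forms, and C8-C3 becomes single. The drawn product places the radical on C3, inside the new ring.

How far apart are the two joining carbons at the transition state? The computed structure shows C8-C5 at 2.32 Å at the saddle point. The product has C8-C5 measuring 1.51 Å at the path's end.

And the double bond between C8 and C3? The reactant has C8-C3 at 1.32 Å at the path's reactant end, the transition state has C8-C3 measuring 1.35 Å at the transition state, and the product has C8-C3 at 1.49 Å at the product end.

How high is the climb to that transition state?

A neural network potential named OrbMol v2 supplied both geometries and energies. Gas-phase electronic energy is meant, measured from the minimum on the reactant side. The calculation returns a 5.1 kcal/mol barrier. One initial conformer stands behind the barrier.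

Where does the step finish on the energy scale? It carries a -40.7 kcal/mol reaction energy, from one end of the path to the other. The potential imitates ωB97M-V with def2-TZVPD.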